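Which bonds have to be made and broken in `FC(F)(F)c1ccc([C@@H:7]2[CH2:6][CH:3]=[N:5]2)cc1>>FC(F)(F)c1ccc(/[CH:7]=[N:5]/[CH:3]=[CH2:6])cc1`? A sceptic starts with the list, and it holds four bonds: C6-C7, C6-C3, N5-C7 and C3-N5. C6-C7 breaks. C6-C3 rises to a double bond. N5-C7 rises to a double bond. C3-N5 drops to a single bond. No other bond is on the list, and the phenyl ring with its trifluoromethyl group stands outside it.

As drawn, from left to right, this step is a four-electron ring opening of a 1-azetine.

What can be checked from the drawing alone? The reactant holds a ring of four atoms, one of them nitrogen. On the left, C7 is bonded to C6 and to N5, and it bears the phenyl ring and one hydrogen. C6 is a methylene group between C7 and C3. C3 bears one hydrogen and the double bond to N5. On the right the same atoms make an open chain, running C7, N5, C3, C6, and C6 is now a methylene end. Counting hydrogens on each labelled carbon gives the same count on both sides, so no hydrogen moves from one atom to another. The drawing ends there.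

What still has to be known? Where on the path does the transition state lie, judged by position and by the bonds themselves? How high is it? In how many stages do the bonds change? And where does the one bond that breaks pass the middle of its change? These are questions for the calculation, and each number needs its terms stated. The terms come next: barriers are counted from the minimum at the reactant end of the path; unless something else is named they are given in electronic energy, in the gas phase, at B3LYP-D3(BJ)/def2-SVP. Likewise, by bond order is meant the Wiberg bond order in the IAO basis, by charge the IAO charge.

The bond to watch is C6-C7, the one that breaks. At 4% of the stretch of the path in which the bonds change the electronic energy at B3LYP-D3(BJ)/def2-SVP in the gas phase is 11.1 kcal/mol above the minimum at the reactant end of the path, with C6-C7 at 1.77 Å (bond order 0.91).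

Where, then, is the highest point? The transition state lies at 40% of the stretch of the path in which the bonds change. Does position along the path tell the same thing as the bonds? Judged by how far the bond changes have come, the transition state is central.

A location is worth little to a sceptic without a height. The climb to that saddle point comes out as a 26.4 kcal/mol barrier in electronic energy above the minimum at the reactant end of the path at B3LYP-D3(BJ)/def2-SVP in the gas phase. Beside it stands a 30.5 kcal/mol barrier in electronic energy above the minimum at the reactant end of the path at ωB97M-V/def2-TZVP//B3LYP-D3(BJ)/def2-SVP in the gas phase.

How many stages does the change take? Along the path the bonds change in one stage. At what point has the breaking bond gone through half of its change? C6-C7 reaches half of its change at 44% of the stretch of the path in which the bonds change.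

The next place to look is just past the saddle point, at C6-C7 again. At 49% of the stretch of the path in which the bonds change the electronic energy at B3LYP-D3(BJ)/def2-SVP in the gas phase is 25.2 kcal/mol above the minimum at the reactant end of the path, with C6-C7 at 2.17 Å (bond order 0.45).

The point at 49% of that stretch is not the path's end: its energy stands 38.0 kcal/mol above the minimum at the product end of the path. Across the whole step the calculation gives a reaction energy in electronic energy between the minima at the two ends of the path at B3LYP-D3(BJ)/def2-SVP in the gas phase that comes to -12.8 kcal/mol.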